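The bonds to make in `C/[N+:4]([CH2-:7])=[CH:5]/[C:9](C)=[O:8].Br[C:1]#[CH:2]>>C[N:4]1[CH2:7][C:1](Br)=[CH:2][C@H:5]1[C:9](C)=[O:8]` are C5-C2 and C7-C1. The step drawn here, read from left to right, is a 1,3-dipolar cycloaddition of an azomethine ylide to an alkyne.

The left side holds two molecules. One is the ylide, `[CH2-:7]/[N+:4](C)=[CH:5]\[C:9](C)=[O:8]`, an open chain with a formal plus charge on N4 and a formal minus charge on C7, its methylene end. N4 is double-bonded to C5 and carries a methyl group. C5 bears one hydrogen and an acetyl group, whose carbonyl carbon is C9 and whose oxygen is O8. The other molecule is bromoacetylene, `[CH:2]#[C:1]Br`, with bromine on C1, hydrogen on C2 and a triple bond between these two carbons.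

The right side holds one molecule, `C[C:9](=[O:8])[C@@H:5]1[CH:2]=[C:1](Br)[CH2:7][N:4]1C`. With C5 now bonded to C2 and C7 bonded to C1, a five-membered ring closes through N4, C7, C1, C2 and C5. C2-C1, drawn triple on the left, is drawn double on the right, and its bromine stays on a ring carbon of that double bond. The carbon-nitrogen double bond of the ylide is drawn as a single bond in the ring. No bond is drawn as broken. Both formal charges are gone, and N4 is a neutral amine nitrogen. C5 is a stereocentre in the product, drawn as one configuration, and the acetyl group hangs from the ring there.

Both reaction energies are differences between the separate, relaxed molecules of the two sides, product side less reactant side; in this class two molecules become one; the level is B3LYP-D3(BJ)/def2-SVP in the gas phase, for geometries and harmonic frequencies too; free energies are for ideal gases at 298.15 K, each species at 1 atm. The electronic reaction energy of this step, -75.0 kcal/mol, becomes -59.7 kcal/mol in free energy: the correction amounts to +15.3 kcal/mol. The entropy term alone comes to +12.6 kcal/mol: the product is one molecule where two moved and turned freely, and that motion is now vibration; zero-point energy and thermal enthalpy make up the other +2.7 kcal/mol of the correction. For the 22,021 computed steps of whatever class in which two molecules become one, the largest with 28 non-hydrogen atoms, the corrections have their median at +18.1 kcal/mol; +16.1 kcal/mol to +19.7 kcal/mol holds four in five; without a class to go by, the estimate is the electronic reaction energy plus 18.1 kcal/mol, give or take 2.0 kcal/mol. The margin is too narrow for some kinds of joining, though, whose correction is only about 15 kcal/mol. Set apart as this class, 482 counted steps show a median correction of +17.9 kcal/mol, with +16.3 kcal/mol to +19.5 kcal/mol for four in five; this step's own correction lies under that range. The finer rule puts the reaction energy in free energy of a further step of the class at its electronic reaction energy plus 17.9 kcal/mol, margin 1.6 kcal/mol, as far as that range reaches from the median; both margins are on the correction between the two kinds of energy, neither on the level's own error. The coarser rule, worked on this step, gives -56.9 kcal/mol where the calculation has -59.7 kcal/mol: 2.8 kcal/mol apart, outside the coarser rule's margin of 2.0 kcal/mol. The class's rule on this step: -75.0 kcal/mol plus 17.9 kcal/mol gives -57.1 kcal/mol, 2.6 kcal/mol from the computed -59.7 kcal/mol, outside the class's margin of 1.6 kcal/mol; on this step the class's rule is the closer of the two.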